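A: Start with the four-membered ring in the drawing: `C[C@H:5]1[C:4](=O)[CH:2]=[C:7]1c1ccc([N+](=O)[O-])cc1>>C/[CH:5]=[C:7](\c1ccc([N+](=O)[O-])cc1)[CH:2]=[C:4]=O`. Going round it, the ring atoms are C4, C2, C7 and C5. C4 carries the carbonyl oxygen. C2 carries a hydrogen and is joined to C7 by the ring's double bond. C7 carries the nitrophenyl group. C5 carries a methyl group and a hydrogen, and it closes the ring back to C4.

B: Which bonds change as drawn?

A: C4-C5 breaks, and that opens the ring. C2-C7 drops to a single bond. C7-C5 rises to a double bond, and C4-C2 rises to a double bond.

B: What does the open chain look like, then?

A: The methyl group stands on C5, and C5 is doubly bonded to C7. C7 still holds the nitrophenyl group and is joined to C2, and C2 is doubly bonded to C4, which keeps its oxygen.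

A: As drawn, from left to right, this step is an electrocyclic ring opening of a cyclobutenone to a vinylketene.

B: Which geometries do the energies stand on?

A: The saddle point and the minima on both sides were optimised at B3LYP-D3(BJ)/def2-SVP. Every other level is a single point on those geometries.

B: Then two questions are open. How high is the barrier to opening this ring, and how far does that number differ from level to level? And where does the product lie against the reactant?

A: The setting, unless another is named: electronic energy, B3LYP-D3(BJ)/def2-SVP, the gas phase; a barrier is measured from the reactant at its lowest located minimum. For the ring opening, the calculation finds a 24.9 kcal/mol barrier in electronic energy above the reactant at its lowest located minimum at B3LYP-D3(BJ)/def2-SVP in the gas phase.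

B: And the other levels, one at a time?

A: The step comes out with a 25.5 kcal/mol barrier in electronic energy above the reactant at its lowest located minimum at B3LYP/def2-SVP//B3LYP-D3(BJ)/def2-SVP in the gas phase. In the next single point stands a 25.8 kcal/mol barrier in electronic energy above the reactant at its lowest located minimum at B3LYP/6-31G(d)//B3LYP-D3(BJ)/def2-SVP in the gas phase. Then comes a 25.2 kcal/mol barrier in electronic energy above the reactant at its lowest located minimum at B3LYP-D3(BJ)/6-31G(d)//B3LYP-D3(BJ)/def2-SVP in the gas phase. The run closes with a 27.0 kcal/mol barrier in electronic energy above the reactant at its lowest located minimum at M06-2X/6-311+G(d,p)//B3LYP-D3(BJ)/def2-SVP in the gas phase.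

B: Now the reaction energies, in the same order.

A: The ring opening has a reaction energy in electronic energy between the reactant and the product, each at its lowest located minimum at B3LYP-D3(BJ)/def2-SVP in the gas phase that comes to -0.5 kcal/mol. Next stands a reaction energy in electronic energy between the reactant and the product, each at its lowest located minimum at B3LYP/def2-SVP//B3LYP-D3(BJ)/def2-SVP in the gas phase that comes to 0.6 kcal/mol. Then comes a reaction energy in electronic energy between the reactant and the product, each at its lowest located minimum at B3LYP/6-31G(d)//B3LYP-D3(BJ)/def2-SVP in the gas phase that comes to 1.8 kcal/mol. The following single point gives a reaction energy in electronic energy between the reactant and the product, each at its lowest located minimum at B3LYP-D3(BJ)/6-31G(d)//B3LYP-D3(BJ)/def2-SVP in the gas phase that comes to 0.7 kcal/mol. The run closes with a reaction energy in electronic energy between the reactant and the product, each at its lowest located minimum at M06-2X/6-311+G(d,p)//B3LYP-D3(BJ)/def2-SVP in the gas phase that comes to -0.7 kcal/mol.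

B: Back to the barrier. What does the dispersion term do to it?

A: At B3LYP-D3(BJ)/def2-SVP, in electronic energy, the D3(BJ) dispersion term moves the barrier, counted from the reactant at its lowest located minimum, by 0.6 kcal/mol, which counts as about the same.

B: And each remaining level, set against the level of the geometry?

A: From B3LYP-D3(BJ)/def2-SVP to B3LYP/6-31G(d)//B3LYP-D3(BJ)/def2-SVP the barrier, counted from the reactant at its lowest located minimum, moves by 0.9 kcal/mol, which counts as about the same; both barriers are in electronic energy in the gas phase. From B3LYP-D3(BJ)/def2-SVP to B3LYP-D3(BJ)/6-31G(d)//B3LYP-D3(BJ)/def2-SVP the barrier, counted from the reactant at its lowest located minimum, moves by 0.3 kcal/mol, which counts as about the same; both barriers are in electronic energy in the gas phase.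

B: That leaves the last level in the run.

A: From B3LYP-D3(BJ)/def2-SVP to M06-2X/6-311+G(d,p)//B3LYP-D3(BJ)/def2-SVP the barrier, counted from the reactant at its lowest located minimum, rises by 2.1 kcal/mol; both barriers are in electronic energy in the gas phase.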